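What can be read off the drawing before any number is asked for? The reactant `N#C[C@@H:9]([OH:8])[CH:2]=[O:5]` has a carbon, C9, that carries four things: a cyano group, a hydrogen H9, a hydroxyl group made of O8 and H8, and the aldehyde carbon C2. C2 is doubly bonded to O5 and carries its own hydrogen. The product is `N#C[C:9](=[O:8])[CH2:2][OH:5]`. Two hydrogens must change places. C9-H9 breaks and C2-H9 forms. O8-H8 breaks and O5-H8 forms. O8-C9 rises to a double bond, and C2-O5 drops to a single bond. The reacting atoms form a ring of six atoms at the transition state.

What would one expect from that alone? The forecaster reasoned that the cyano group drains C9 and should make it reluctant to give up H9 with its electrons. It also thought that the new carbonyl next to the cyano group would gain little, so it expected a demanding climb with no helper to carry the proton. On the sequence, the forecaster argued that H8 sits between two nearby oxygens and should cross easily. It expected O8-H8 to change before C9-H9, and it held that the growing negative character on O8 would then help push H9 out. The forecaster judged that the two ends should be close in stability, so it expected a central transition state. From proton first and hydride second, it concluded that the path would run in two stages.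

A sceptic needs conventions before numbers. On the energies: unless something else is named, an energy here is an electronic energy at B3LYP-D3(BJ)/def2-SVP in the gas phase, and a barrier is counted from the minimum at the reactant end of the path. On how a bond's progress is gauged: bond orders are Wiberg bond orders in the IAO basis.

Where does the top of the path lie? In the calculation, the transition state lies at 53% of the stretch of the path in which the bonds change. On its position, the blind forecast that the transition state would be central holds: judged by how far the bond changes have come, the transition state is central.

What do the four bonds to hydrogen look like close to that summit? The thing to look at is H9 between its two carbons and H8 between its two oxygens. In the calculation, 51% into the stretch of the path in which the bonds change, the electronic energy at B3LYP-D3(BJ)/def2-SVP in the gas phase stands at 42.7 kcal/mol above the minimum at the reactant end of the path; C2-H9 is 1.31 Å long (bond order 0.48), O5-H8 is 1.58 Å long (0.21), C9-H9 is 1.55 Å long (0.31), O8-H8 is 1.05 Å long (0.64).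

Which hydrogen has moved on by the summit? The calculation gives a plain answer: at the transition state, C9-H9 is further along than O8-H8. For the new bonds, C2-H9 is further along than O5-H8 at the transition state.

Does the same sequence show over the whole path? The midpoints of change are what has to be known. On the carbon side, C9-H9 is half changed at 41% of the stretch of the path in which the bonds change, and C2-H9 is half changed at 49% of that stretch. On the oxygen side, O8-H8 is half changed at 70% of that stretch, and O5-H8 is half changed at 70% of that stretch. As for the proton's two bonds, along the path O8-H8 and O5-H8 change together. On the sequence: the blind forecast that O8-H8 would change before C9-H9 along the path does not hold: along the path C9-H9 changes before O8-H8. On the shape of the path: the forecast that the path would run in two stages does not hold: the path runs in one stage.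

What remains to be checked at the product end? One should look at whether H9 sits on C2 and H8 on O5, and at the energy there. In the calculation, 99% into the stretch of the path in which the bonds change, the electronic energy at B3LYP-D3(BJ)/def2-SVP in the gas phase stands at 5.9 kcal/mol above the minimum at the reactant end of the path; C2-H9 is 1.13 Å long (bond order 0.87), O5-H8 is 0.97 Å long (0.77), C9-H9 is 1.97 Å long (0.03), O8-H8 is 1.70 Å long (0.10).

How high is the summit itself? The calculation gives a barrier of 42.8 kcal/mol in electronic energy above the minimum at the reactant end of the path at B3LYP-D3(BJ)/def2-SVP in the gas phase. A second level on the same geometry gives a barrier of 47.4 kcal/mol in electronic energy above the minimum at the reactant end of the path at ωB97M-V/def2-TZVP//B3LYP-D3(BJ)/def2-SVP in the gas phase. On the height: the blind forecast of 47.0 kcal/mol for the barrier in electronic energy above the minimum at the reactant end of the path at B3LYP-D3(BJ)/def2-SVP in the gas phase came out 4.2 kcal/mol too high.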